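Two bonds have to be made in `FC(F)(F)/[CH:3]=[CH:8]/[CH:1]=[CH2:9].O=C1C=C(Br)C(=O)[CH:6]=[CH:5]1>>O=C1C=C(Br)C(=O)[C@@H:6]2[CH2:9][CH:1]=[CH:8][C@H:3](C(F)(F)F)[C@H:5]12`: C9-C6 and C3-C5. None is broken outright; C9-C1, C8-C3 and C6-C5 each drop to a single bond, and C1-C8 rises to a double bond. C3 carries the trifluoromethyl group and C9 is the methylene end of the diene. C6 and C5 are the two reacting ring carbons of the dienophile and carry only hydrogen; the bromine stands on the other carbon-carbon double bond of that ring.

The step drawn here, read from left to right, is a Diels-Alder reaction.

At the transition state the reacting atoms form a ring of six atoms, and its shape is endo. How high is the barrier to reach it? And how many different numbers can be quoted for this one saddle point?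

The level is ωB97M-V/def2-TZVP//B3LYP-D3(BJ)/def2-SVP in the gas phase and the energies are given in electronic energy, unless something else is named; a barrier is counted from the separated molecules. For this saddle point the calculation gives a 15.4 kcal/mol barrier in electronic energy above the separated molecules at ωB97M-V/def2-TZVP//B3LYP-D3(BJ)/def2-SVP in the gas phase.

What happens when zero-point energy enters? The saddle point then stands at a 17.1 kcal/mol barrier in electronic energy with zero-point energy above the separated molecules at ωB97M-V/def2-TZVP//B3LYP-D3(BJ)/def2-SVP in the gas phase, and going from electronic energy to electronic energy with zero-point energy at B3LYP-D3(BJ)/def2-SVP in the gas phase raises the barrier, counted from the separated molecules, by 1.7 kcal/mol.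

And in enthalpy? The step has a 16.3 kcal/mol barrier in enthalpy above the separated molecules at ωB97M-V/def2-TZVP//B3LYP-D3(BJ)/def2-SVP in the gas phase, and going from electronic energy to enthalpy at B3LYP-D3(BJ)/def2-SVP in the gas phase moves the barrier, counted from the separated molecules, by 0.9 kcal/mol, which counts as about the same.

How does free energy place it? The answer is a 31.5 kcal/mol barrier in free energy (harmonic, 1 atm) above the separated molecules at ωB97M-V/def2-TZVP//B3LYP-D3(BJ)/def2-SVP in the gas phase, and going from electronic energy to free energy (harmonic, 1 atm) at B3LYP-D3(BJ)/def2-SVP in the gas phase raises the barrier, counted from the separated molecules, by 16.1 kcal/mol.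

The treatment of low modes after Grimme gives each vibration an entropy between that of a harmonic oscillator and that of a free rotor, nearer the rotor the softer the vibration, while zero-point energy and enthalpy stay harmonic. With this treatment the step has a 32.3 kcal/mol barrier in free energy (low modes after Grimme, 1 atm) above the separated molecules at ωB97M-V/def2-TZVP//B3LYP-D3(BJ)/def2-SVP in the gas phase, and going from electronic energy to free energy (low modes after Grimme, 1 atm) at B3LYP-D3(BJ)/def2-SVP in the gas phase raises the barrier, counted from the separated molecules, by 16.9 kcal/mol.

What does the standard state do? The harmonic treatment comes to a 29.6 kcal/mol barrier in free energy (harmonic, 1 M) above the separated molecules at ωB97M-V/def2-TZVP//B3LYP-D3(BJ)/def2-SVP in the gas phase, and going from electronic energy to free energy (harmonic, 1 M) at B3LYP-D3(BJ)/def2-SVP in the gas phase raises the barrier, counted from the separated molecules, by 14.2 kcal/mol. The treatment after Grimme comes to a 30.4 kcal/mol barrier in free energy (low modes after Grimme, 1 M) above the separated molecules at ωB97M-V/def2-TZVP//B3LYP-D3(BJ)/def2-SVP in the gas phase, and going from electronic energy to free energy (low modes after Grimme, 1 M) at B3LYP-D3(BJ)/def2-SVP in the gas phase raises the barrier, counted from the separated molecules, by 15.0 kcal/mol.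

What do other levels give on the same geometries? With the saddle point and the minima on both sides kept as optimised at B3LYP-D3(BJ)/def2-SVP, the barrier in electronic energy above the separated molecules in the gas phase comes to 7.7 kcal/mol at B3LYP-D3(BJ)/def2-SVP, 15.1 kcal/mol at M06-2X/def2-TZVP, 10.4 kcal/mol at PBE0-D3(BJ)/def2-TZVP, 12.0 kcal/mol at ωB97X-D/def2-SVP and 15.4 kcal/mol at ωB97M-V/def2-TZVP. Against the geometry's own level, in electronic energy in the gas phase, the change from B3LYP-D3(BJ)/def2-SVP to M06-2X/def2-TZVP//B3LYP-D3(BJ)/def2-SVP raises the barrier, counted from the separated molecules, by 7.4 kcal/mol, and in electronic energy in the gas phase, the change from B3LYP-D3(BJ)/def2-SVP to PBE0-D3(BJ)/def2-TZVP//B3LYP-D3(BJ)/def2-SVP raises the barrier, counted from the separated molecules, by 2.7 kcal/mol. For the remaining comparison, in electronic energy in the gas phase, the change from B3LYP-D3(BJ)/def2-SVP to ωB97X-D/def2-SVP//B3LYP-D3(BJ)/def2-SVP raises the barrier, counted from the separated molecules, by 4.3 kcal/mol.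

Where does the step lead?

The path ends with a reaction energy in electronic energy between the minima at the two ends of the path at ωB97M-V/def2-TZVP//B3LYP-D3(BJ)/def2-SVP in the gas phase that comes to -39.4 kcal/mol.

The calculation also has a reaction energy in electronic energy between the minima at the two ends of the path at B3LYP-D3(BJ)/def2-SVP in the gas phase that comes to -36.1 kcal/mol.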